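`C[c:4]1[n:2][cH:6][cH:7][n:9][n:3]1.O=[N+]([O-])/[CH:8]=[CH:11]/C(F)(F)F`

Notes to self, groups first, straight off the drawing: the azine has a methyl group on C4 and a hydrogen on C7, and the alkene has a nitro group on C8 and a trifluoromethyl group on C11, those two trans across the double bond as drawn: `C[c:4]1[n:2][cH:6][cH:7][n:9][n:3]1.O=[N+]([O-])/[CH:8]=[CH:11]/C(F)(F)F>>C[C@:4]12[N:2]=[CH:6][C@H:7]([N:9]=[N:3]1)[C@@H:8]([N+](=O)[O-])[C@@H:11]2C(F)(F)F`.

The step drawn here, read from left to right, is a Diels-Alder reaction of an azine with an alkene or allene.

On the left stand two molecules. The azine is a six-membered unsaturated ring of three nitrogens and three carbons. The alkene is a two-carbon unit, C8 and C11 joined by a double bond; its nitro nitrogen carries a formal plus charge and one nitro oxygen a formal minus charge. On the right stands one molecule, a bicycle.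

Two bonds form, both carbon to carbon: C4-C11 and C7-C8. C4 and C7 lie opposite each other in the azine ring. The new bonds put the methyl-bearing C4 next to the trifluoromethyl-bearing C11, and the hydrogen-bearing C7 next to the nitro-bearing C8.

No link between two atoms is gone outright; what is lost is multiple bonding. C8-C11 drops to a single bond. C4-N2, C4-N3, C6-C7 and N9-C7 each drop to a single bond as well. N3-N9 rises to a double bond, and N2-C6 rises to a double bond.

In the product, C4 and C7 are the bridgeheads, with three two-atom bridges between them: N2 and C6, N3 and N9, C11 and C8. C4, C7, C8 and C11 are each drawn with a defined configuration.

The class is one in which two molecules become one; each reaction energy is the difference between the separate, relaxed molecules of the two sides: what the product side has, less what the reactant side has; geometries, harmonic frequencies and energies are all computed at B3LYP-D3(BJ)/def2-SVP in the gas phase; free energies are for ideal gases at 298.15 K, each species at 1 atm. This step's reaction energy: -16.7 kcal/mol in electronic energy, 2.7 kcal/mol in free energy; the correction is +19.4 kcal/mol. Two molecules end as one, so free motion has turned into vibration: the entropy term alone comes to +16.8 kcal/mol; beside the entropy term stands +2.6 kcal/mol of zero-point energy and thermal enthalpy. Leaving the class aside and counting all 22,021 computed steps in which two molecules become one, none larger than 28 non-hydrogen atoms, the corrections have their median at +18.1 kcal/mol; +16.1 kcal/mol to +19.7 kcal/mol holds four in five; for a similar step of a class not counted here: add 18.1 kcal/mol to its electronic reaction energy; margin 2.0 kcal/mol. That margin comes from the classes counted, most of them cycloadditions, and does not hold for every class: many steps that join two molecules add only about 15 kcal/mol. In this one class 586 steps are counted: median correction +18.7 kcal/mol, four fifths of them between +17.4 kcal/mol and +20.2 kcal/mol; this step's own correction lies inside that range. With the class known, add 18.7 kcal/mol to a further step's electronic reaction energy to get the one in free energy, with a margin of 1.5 kcal/mol (how far that range reaches from its median); what the margin covers is the correction's spread, not the error of a reaction energy. On this step the coarser rule gives 1.4 kcal/mol against 2.7 kcal/mol computed: 1.3 kcal/mol apart, inside the coarser rule's margin of 2.0 kcal/mol. The class's rule on this step: -16.7 kcal/mol plus 18.7 kcal/mol gives 2.0 kcal/mol, 0.7 kcal/mol from the computed 2.7 kcal/mol, inside the class's margin of 1.5 kcal/mol; here the class's rule comes nearer. For steps of this kind the more reliable ωB97M-V/def2-TZVP puts the electronic reaction energy about 4 kcal/mol lower than B3LYP-D3(BJ)/def2-SVP does, which would make it about -21 kcal/mol for this step. In free energy that makes about -1 kcal/mol, too near zero to call uphill or downhill.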